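`[BH3-:6][NH3+:4].CCC/[CH:9]=[N:1]/C`

Let us start with what stands on the board. Boron B6 carries H6 and two further hydrogens and is bonded to nitrogen N4, which carries H4 and two further hydrogens; as drawn, B6 has a negative formal charge and N4 a positive one. The other molecule has a carbon-nitrogen double bond: C9 carries a propyl chain and one hydrogen, and N1 carries a methyl group. Here is the whole reaction: `[BH3-:6][NH3+:4].CCC/[CH:9]=[N:1]/C>>[BH2:6][NH2:4].CCC[CH2:9][NH:1]C`.

The step drawn here, read from left to right, is a transfer of two hydrogens from an amine borane to an imine.

Reading the two sides, we see that H4-N4 and B6-H6 break, H4-N1 and H6-C9 form, and C9-N1 drops to a single bond.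

What might one make of this from the structures alone? The forecaster reasoned that H6 would go to C9 as a hydride, and that H4 would go to N1 as a proton. The two transfers should be matched in polarity, and charge separation should be relieved rather than created. The forecaster reasoned that sharing a single step would ease the barrier. The methyl group on N1 should help that nitrogen accept the proton. For the overall change, the forecaster thought that turning the imine into a saturated amine would be strongly favourable. It assumed that the loss of two hydrogens from the other molecule would be roughly neutral or slightly favourable.

Now we need an energy scale. What follows is electronic energy at ωB97M-V/def2-TZVP on geometries from B3LYP-D3(BJ)/def2-SVP in the gas phase wherever nothing else is named, with each barrier counted from the separated molecules.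

The climb to the saddle point comes out as an 11.8 kcal/mol barrier in electronic energy above the separated molecules at ωB97M-V/def2-TZVP//B3LYP-D3(BJ)/def2-SVP in the gas phase.

The blind forecast of 23.0 kcal/mol for the barrier in electronic energy above the separated molecules at ωB97M-V/def2-TZVP//B3LYP-D3(BJ)/def2-SVP in the gas phase was 11.2 kcal/mol too high.

Let us walk along the kinds of energy. The next entry on the board is a 10.2 kcal/mol barrier in electronic energy with zero-point energy above the separated molecules at ωB97M-V/def2-TZVP//B3LYP-D3(BJ)/def2-SVP in the gas phase. Then comes a 9.4 kcal/mol barrier in enthalpy above the separated molecules at ωB97M-V/def2-TZVP//B3LYP-D3(BJ)/def2-SVP in the gas phase. After that we write a 21.0 kcal/mol barrier in free energy (harmonic, 1 atm) above the separated molecules at ωB97M-V/def2-TZVP//B3LYP-D3(BJ)/def2-SVP in the gas phase.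

The free energy of activation is the difference in free energy between the saddle point and the starting state, and it is the quantity that enters the rate of a step.

Beside our last entry we write a 21.5 kcal/mol barrier in free energy (low modes after Grimme, 1 atm) above the separated molecules at ωB97M-V/def2-TZVP//B3LYP-D3(BJ)/def2-SVP in the gas phase. The entry that closes this column is a 19.6 kcal/mol barrier in free energy (low modes after Grimme, 1 M) above the separated molecules at ωB97M-V/def2-TZVP//B3LYP-D3(BJ)/def2-SVP in the gas phase.

Now we shift the starting point of the count. On the board this reads as a 23.2 kcal/mol barrier in electronic energy above the complex of the two partners at ωB97M-V/def2-TZVP//B3LYP-D3(BJ)/def2-SVP in the gas phase. Its companion in the same column is a 21.4 kcal/mol barrier in free energy (low modes after Grimme, 1 M) above the complex of the two partners at ωB97M-V/def2-TZVP//B3LYP-D3(BJ)/def2-SVP in the gas phase.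

Where does the step lead? The path ends with a reaction energy of -18.2 kcal/mol in electronic energy between the minima at the two ends of the path at ωB97M-V/def2-TZVP//B3LYP-D3(BJ)/def2-SVP in the gas phase. For the molecules on their own we note a reaction energy of -26.9 kcal/mol in electronic energy between the separate, relaxed molecules of the two sides at ωB97M-V/def2-TZVP//B3LYP-D3(BJ)/def2-SVP in the gas phase. Turning to the overall change, the blind forecast of -22.0 kcal/mol for the reaction energy in electronic energy between the separate, relaxed molecules of the two sides at ωB97M-V/def2-TZVP//B3LYP-D3(BJ)/def2-SVP in the gas phase was 4.9 kcal/mol too high.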